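One group separates the two reactants: `COC([C:4]#[C:1][CH2:9][O:2][S:3]C)OC` carries a dimethoxymethyl group on C4, and `COc1ccccc1[C:4]#[C:1][CH2:9][O:2][S:3]C` carries a 2-methoxyphenyl group at that position. The rest is identical: the triple bond between C4 and C1, then C9, O2, and S3 with its methyl group. The step, drawn for the dimethoxymethyl member, is `COC(OC)[C:4]#[C:1][CH2:9][O:2][S:3]C>>COC(OC)[C:4](=[C:1]=[CH2:9])[S@:3](C)=[O:2]`. C4-S3 forms and C9-O2 breaks. C1-C9 rises to a double bond, and so does O2-S3, while C1-C4 drops from a triple to a double bond. The varied group therefore stands on an atom that gains a bond, and C9 lies two bonds away from C4 along the chain.

What has to be known? How high is the barrier in each member? Does the change on C4 touch only the bond forming at C4, or does it also reach the breaking bond? And where does each step end?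

Energies answer the opening question, and their terms have to be settled beforehand: the level is ωB97M-V/def2-TZVP//B3LYP-D3(BJ)/def2-SVP in the gas phase, the energies are given in electronic energy and a barrier is counted from the minimum at the reactant end of the path, unless something else is named. From the dimethoxymethyl member to the 2-methoxyphenyl member the barrier in electronic energy above the minimum at the reactant end of the path at ωB97M-V/def2-TZVP//B3LYP-D3(BJ)/def2-SVP in the gas phase goes up by 4.3 kcal/mol, from 17.4 kcal/mol to 21.7 kcal/mol.

A barrier is a single number, and it names no bond. The transition states have to be examined, and in each of them the calculation has the reacting atoms in a ring of five atoms. Bond changes need a definition too: bond orders are Wiberg bond orders in the IAO basis, at B3LYP-D3(BJ)/def2-SVP.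

The group stands on C4. The bond to ask about next is C4-S3. What length does it have in each member? In the optimised structures, C4-S3 at the transition state of the dimethoxymethyl member, 2.06 Å, is shorter than that bond at the transition state of the 2-methoxyphenyl member, 2.12 Å.

Then the breaking bond, two bonds away from C4: does anything about C9-O2 separate the members, and does the progress of either bond? The two members are about the same in the C9-O2 distance, the share of its change in bond order that C4-S3 has made and the share of its change in bond order that C9-O2 has made, all at the transition state.

Within each member, which of the two bonds has moved further? At the transition state of the dimethoxymethyl member, C4-S3 is further along than C9-O2, and at the transition state of the 2-methoxyphenyl member, C9-O2 is less advanced than C4-S3. Where does the saddle point stand on the path? The transition state is central in both members.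

Where does each step end? The reaction energy in electronic energy between the minima at the two ends of the path at ωB97M-V/def2-TZVP//B3LYP-D3(BJ)/def2-SVP in the gas phase for the 2-methoxyphenyl member, -0.2 kcal/mol, is higher than that for the dimethoxymethyl member, -4.2 kcal/mol.

A sceptic also wants to see the barriers from the method that produced the geometries. The calculation gives a barrier for the dimethoxymethyl member of 19.2 kcal/mol in electronic energy above the minimum at the reactant end of the path at B3LYP-D3(BJ)/def2-SVP in the gas phase. Beside it stands a barrier for the 2-methoxyphenyl member of 22.7 kcal/mol in electronic energy above the minimum at the reactant end of the path at B3LYP-D3(BJ)/def2-SVP in the gas phase.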